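In `c1(cc(ccc1)C(N(c1c(C(O)=O)cc([N+](=O)[O-])c[c:1]1)C[CH:7]=[CH2:5])=O)S(N1CCOCC1)(=O)=O>>S(N1CCOCC1)(c1cc(ccc1)C(N1c2c(cc(c[c:1]2[CH2:5][CH:7]C1)[N+]([O-])=O)C(O)=O)=O)(=O)=O`, C1 is a ring carbon that bears the radical and no hydrogen. One of its ring neighbours carries the amide nitrogen, and the carboxylic acid group stands on the next ring carbon beyond that one. The nitro group sits on the far side of C1, two ring bonds away. The amide nitrogen also carries an aroyl group and the allyl group, whose alkene is made of C7 and the terminal methylene carbon C5.

Which bonds change? C5-C1 forms, and C5-C7 becomes single. The product bears its radical at C7.

This is a six-membered ring closure by an aryl radical onto an allyl group.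

What would one expect from these structures? The forecaster reasoned that a localized in-plane radical would be very reactive. It expected a strongly exothermic step with a small intrinsic barrier. It also expected an early transition state with a long forming bond. The ring constraint should pull that bond slightly shorter than in an open addition. The forecaster thought that the tether would have to bend to bring the far alkene carbon to C1. It expected a barrier somewhat above that of a simple intermolecular aryl addition.

How long are the two bonds at the transition state? The calculation yields C5-C1 measuring 2.36 Å at the saddle point beside C5-C7 measuring 1.34 Å in the transition structure. Next to these stand C5-C7 measuring 1.32 Å at the path's start and C5-C7 measuring 1.49 Å at the path's product end, with a C5-C1 length of 1.51 Å at the end of the path. On the forming bond, the blind forecast of 2.32 Å for C5-C1 at the transition state is 0.04 Å shorter than the calculated value.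

How high is the barrier? Numbers mean gas-phase electronic energy, measured from the path's first minimum. The source of both geometries and energies is a neural network potential named OrbMol v2. The step faces a 3.2 kcal/mol barrier. The blind forecast of 8.0 kcal/mol for the barrier lies 4.8 kcal/mol over the calculated value. One initial conformer stands behind the barrier.

And the energy balance of the step? It comes with a reaction energy of -41.0 kcal/mol from the first minimum to the last. The potential imitates ωB97M-V in def2-TZVPD.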